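`N#CC[CH2:5][CH2:3][O:6][CH:2]=[O:1]`

Which molecules stand on the two sides of this step, and which bonds between the named atoms are new or gone? The ester oxygen O6 sits on C3, and the neighbouring carbon C5 bears H5, a second hydrogen and a cyanomethyl group: `N#CC[CH2:5][CH2:3][O:6][CH:2]=[O:1]>>N#CC[CH:5]=[CH2:3].[O:6]=[CH:2][OH:1]`. The step drawn here, read from left to right, is an ester pyrolysis (syn elimination of an acid from a carboxylic or carbonic ester). On the left stands one molecule, `N#CC[CH2:5][CH2:3][O:6][CH:2]=[O:1]`, a formate ester with a cyanopropyl chain on O6. On the right stand two: the nitrile `[CH2:3]=[CH:5]CC#N`, a terminal alkene with its cyanomethyl group on C5, and formic acid, `[O:6]=[CH:2][OH:1]`. The new bond is H5-O1: H5 passes from C5 to the carbonyl oxygen O1. H5-C5 and C3-O6 are gone. C5-C3 rises to a double bond, O6-C2 rises to a double bond, and C2-O1 drops to a single bond. At the transition state, H5, C5, C3, O6, C2 and O1 form a ring of six atoms. One set of geometries, optimised at B3LYP-D3(BJ)/def2-SVP, serves both levels; electronic energies in the gas phase are used throughout; a reaction energy is the difference between the separate, relaxed molecules of the two sides. This step's reaction energy is 21.4 kcal/mol at B3LYP-D3(BJ)/def2-SVP and 18.5 kcal/mol at ωB97M-V/def2-TZVP, a shift of -2.9 kcal/mol. Within the class, over 220 counted steps, the shift has its median at -2.0 kcal/mol; -3.3 kcal/mol to -0.9 kcal/mol holds eight of ten; this step is among those counted and lies inside that span. On a further step of the class, the estimate of the reaction energy at ωB97M-V/def2-TZVP is the value at B3LYP-D3(BJ)/def2-SVP less 2.0 kcal/mol, with a margin of 1.3 kcal/mol, as far as that span reaches from the median; the margin tells how well the one level can stand in for the other in this class, not how accurate either is. Worked on this step, 21.4 kcal/mol less 2.0 kcal/mol makes 19.4 kcal/mol; at ωB97M-V/def2-TZVP the calculation gives 18.5 kcal/mol, a gap of 0.9 kcal/mol, inside the margin.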